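`CC[C@@:2]1(c2cc(F)cc(F)c2)[CH2:1][C:4](=O)[O:7]1>>CC[C:2](c1cc(F)cc(F)c1)=[CH2:1].O=[C:4]=[O:7]`

`CC[C@@:2]1(c2ccc(Cl)cc2)[CH2:1][C:4](=O)[O:7]1>>CC[C:2](c1ccc(Cl)cc1)=[CH2:1].O=[C:4]=[O:7]`

Read from left to right, both reactions drawn here are of one class: each is a loss of carbon dioxide from a beta-lactone ([2+2] cycloreversion to an alkene).

What stays the same in the 3,5-difluorophenyl member and the 4-chlorophenyl member is the four-membered ring and everything that happens to it. The ring runs from C2 to C1 to C4 to O7 and back to C2. C1 is a plain methylene carbon, C4 is the carbonyl carbon of the cyclic ester, and O7 is the ring oxygen of that ester. C2 is a stereocentre with no hydrogen on it, and an ethyl group sits there in both molecules.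

Two ring bonds break, C1-C4 and C2-O7. In the same step, C1-C2 rises to a double bond and O7-C4 rises to a double bond.

The one change is the aryl ring, which is bonded directly to C2, an atom that loses a bond in the reaction. The 3,5-difluorophenyl member has two fluorine atoms on that ring, at the third and fifth positions counted from the carbon attached to C2. The 4-chlorophenyl member has one chlorine atom, straight across the ring from that carbon. The halogens therefore stand further off, on the aromatic ring and outside the reacting atoms.

Each reaction gives two products. One is carbon dioxide, made of C4, O7 and the carbonyl oxygen. The other is an alkene with a methylene end at C1, and with the ethyl group and the aryl ring on C2.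

The level B3LYP-D3(BJ)/def2-SVP and the gas phase apply to every barrier here; each structure is optimised at B3LYP-D3(BJ)/def2-SVP, and the harmonic frequencies are computed on it at the same level; a barrier means, for both members, the height above the reactant at its lowest located minimum; no lower barrier is named where the two lie within 1.0 kcal/mol; zero-point-corrected means that the zero-point energy of the harmonic vibrations is added to the electronic energy.

In electronic energy the calculation gives 34.0 kcal/mol for the 3,5-difluorophenyl member and 31.6 kcal/mol for the 4-chlorophenyl member; the gap is 2.4 kcal/mol, and the lower barrier is the 4-chlorophenyl member's.

In the zero-point-corrected energy one finds a barrier of 31.8 kcal/mol for the 3,5-difluorophenyl member and of 29.7 kcal/mol for the 4-chlorophenyl member; the gap is 2.1 kcal/mol, and the lower barrier is the 4-chlorophenyl member's.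

The change from electronic energy to the zero-point-corrected energy moves the 3,5-difluorophenyl member's barrier by -2.2 kcal/mol and the 4-chlorophenyl member's by -1.9 kcal/mol; the gap, the 4-chlorophenyl member's barrier less the 3,5-difluorophenyl member's, goes from -2.4 kcal/mol to -2.1 kcal/mol: a move of 0.3 kcal/mol.

For the 196 pairs counted in this class, which 106 reactions make up, by size, the median move is 2.5 kcal/mol for a barrier and 0.2 kcal/mol for a gap, and eight gaps of ten move by 0.3 kcal/mol or less; 151 of the pairs have a gap that is called in electronic energy: in the zero-point-corrected energy the order is kept in 145 of these, turned round in none and too close to call in 6; this pair is one of those counted.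

As for a further pair of this class, the gap in the zero-point-corrected energy is estimated as the gap in electronic energy, plus or minus 0.3 kcal/mol in eight cases of ten; the barriers themselves move at least twice as far: 2.5 kcal/mol in the median against 0.2 kcal/mol; the 0.3 kcal/mol comes from the spread of the gaps' moves and says nothing of the error of the harmonic treatment.

For this pair the gap's move is 0.3 kcal/mol: within the 0.3 kcal/mol that covers eight cases of ten; the pair's order holds: the 4-chlorophenyl member has the lower barrier in electronic energy and in the zero-point-corrected energy.

How often such an estimate holds was counted on some computed cases of the class; for further cases it may hold less often.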